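Question: for the cycloaddition `N#C[C:3]([CH:1]=[CH2:6])=[CH2:7].C1CC1[CH:2]=[O:5]>>N#C[C:3]1=[CH:1][CH2:6][C@H:2](C2CC2)[O:5][CH2:7]1`, what would somebody foresee from the structures alone for the barrier, for the lengths of the two new bonds and for the position of the transition state, and what does the calculation give?

The forecaster could see the two drawn reactants, the product, the bonds that change, the method and the medium. It could see no energy, no distance and no bond order. For the names, partner A is `[CH2:6]=[CH:1][C:3](=[CH2:7])C#N`, which bears C1, C3, C6 and C7, and partner B is `[O:5]=[CH:2]C1CC1`, which bears C2 and O5. In the drawn structures C3 carries the cyano group and is joined to both C1 and C7. C6 is the methylene end of the vinyl arm on C1. C2 is the aldehyde carbon and carries the cyclopropyl ring. Two new bonds are needed: C6-C2 forms and C7-O5 forms, so a ring closes. The product ring has six members, one of them O5.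

The forecaster reasoned that the cyano group should leave the diene poor in electrons. It reasoned that a carbonyl partner should be poor in electrons as well, so that neither side could act as a strong donor. The cyclopropyl group was thought to help only weakly. With no catalyst and no solvent at hand, the forecaster expected a barrier above that of an activated all-carbon case.

On the geometry, the forecaster expected the two new bonds to differ in length. It reasoned that C2 should be the electrophilic end of the aldehyde and that it should pair with C6 as the more nucleophilic diene terminus. The carbon-carbon bond should then be the more advanced one. The carbon-oxygen bond was expected to lag, so the forecaster guessed a longer distance for it. From its view of the barrier and of the energy of ring closure, the forecaster concluded that the transition state should lie midway along the path.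

Now the calculation, starting with the geometry. The reacting atoms form a ring of six atoms at an endo saddle point, which has a single imaginary frequency of 558i cm-1. The optimised structure shows C6-C2 measuring 2.13 Å at the transition state. On that distance, the forecast of 2.05 Å for C6-C2 came out 0.08 Å too short, which counts as a hit. The other new bond appears with C7-O5 measuring 1.90 Å. The forecast of 2.25 Å for C7-O5 came out 0.35 Å too long.

How high is the climb? A word on conventions comes before the number: what follows is electronic energy at ωB97M-V/def2-TZVP on geometries from B3LYP-D3(BJ)/def2-SVP in the gas phase wherever nothing else is named, with each barrier counted from the separated molecules. The two molecules reach the saddle point over a barrier of 26.9 kcal/mol in electronic energy above the separated molecules at ωB97M-V/def2-TZVP//B3LYP-D3(BJ)/def2-SVP in the gas phase. For this energy, the blind forecast of 27.0 kcal/mol for the barrier in electronic energy above the separated molecules at ωB97M-V/def2-TZVP//B3LYP-D3(BJ)/def2-SVP in the gas phase came out 0.1 kcal/mol too high, which counts as a hit.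

The remaining question is how far the bonds have come at the saddle point. As a convention, bond orders are Wiberg bond orders in the IAO basis and charges are IAO charges, at B3LYP-D3(BJ)/def2-SVP. In these terms C6-C2 stands at 41% of its change in bond order at the transition state, and C7-O5 stands at 45% of its change in bond order. Over both bonds, the two forming bonds have made 43% of their change in bond order on average. As to where the saddle point lies on the path, the blind forecast that the transition state would be central holds: the transition state is central.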